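`CC[C:5](=[O:7])/[C:8](c1ccoc1)=[C:1](/C)[O:3][C:9](C)=O`

O7-C9 forms and O3-C9 breaks in this reaction: `CC[C:5](=[O:7])/[C:8](c1ccoc1)=[C:1](/C)[O:3][C:9](C)=O>>CC/[C:5]([O:7][C:9](C)=O)=[C:8](\c1ccoc1)[C:1](C)=[O:3]`.

The step drawn here, read from left to right, is a 1,5-shift of an acyl group between the two oxygens of an enol ester of a 1,3-dicarbonyl compound.

What is the reactant? It is an open chain with a furan ring as a substituent. C5 is a ketone carbon: it bears an ethyl group, a double bond to O7 and a single bond to C8. C8 is an alkene carbon: it has a double bond to C1, a single bond to C5, and the furan ring, attached through a ring carbon that has no bond to the ring oxygen. C1 bears a methyl group and O3, and O3 carries the acetyl group, whose carbonyl carbon is C9. C9 also bears a methyl group and a doubly bonded oxygen that has no label, as none of its bonds changes.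

How is the double bond drawn? C5 and O3 stand on the same side of the C8-C1 double bond, and the methyl group on C1 stands on the opposite side.

Which bonds to C9 change? O3-C9 breaks and O7-C9 forms, and C9 keeps its methyl group and its carbonyl oxygen.

What happens along the chain from O3 to O7? C1-O3 rises to a double bond and C8-C1 drops to a single bond. C5-C8 rises to a double bond and O7-C5 drops to a single bond.

What is new in the product? The acetyl group now stands on O7, and C1 is a ketone carbon. On the new double bond, as drawn, O7 and C1 stand on the same side.

Counted from the reactant at its lowest located minimum; in this class one molecule passes through the saddle point; all at B3LYP-D3(BJ)/def2-SVP, geometries and harmonic frequencies too, as an ideal gas at 298.15 K and 1 atm.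

The Gibbs free energy of activation is the electronic barrier plus the changes in zero-point energy and thermal enthalpy, plus the entropy term, which is minus the temperature times the change in entropy.

This reaction's barrier: 12.2 kcal/mol in electronic energy, 13.2 kcal/mol in free energy; the correction is +1.0 kcal/mol.

One molecule keeps its translation and nearly all its rotation: the entropy term alone comes to +1.8 kcal/mol.

213 reactions counted for the class: a median correction of +0.7 kcal/mol, four in five between -0.2 kcal/mol and +1.6 kcal/mol; here it lies inside that range.

Adding 0.7 kcal/mol to the electronic barrier of each of these reactions gave the one in free energy to within 0.9 kcal/mol in at least four cases in five: the margin to keep.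

Here: 12.9 kcal/mol by the sum, 13.2 kcal/mol by the calculation: 0.3 kcal/mol apart, inside the margin.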